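`O=c1o[cH:5][cH:6][cH:9][c:1]1C(F)(F)F.CS[C:3]#[C:7]C>>CS[C:3]1=[C:7](C)[C@:1]2(C(F)(F)F)C(=O)O[C@H:5]1[CH:6]=[CH:9]2`

`O=c1o[cH:5][cH:6][cH:9][c:1]1C(F)(F)F.CO[C:3]#[C:7]C>>CO[C:3]1=[C:7](C)[C@:1]2(C(F)(F)F)C(=O)O[C@H:5]1[CH:6]=[CH:9]2`

Taken from left to right as drawn, the one reaction is a Diels-Alder reaction of a 2-pyrone with an alkyne and so is the other.

The single change between the two structures is the group on C3: a methylthio group in the methylthio member, a methoxy group in the methoxy member. On the left-hand side of each reaction stand two molecules. One is a pyrone ring with a trifluoromethyl group on C1, in which C1 is bonded to the carbonyl carbon and C5 to the ring oxygen, with C9 and C6 between them. The other is an alkyne whose triple bond C7-C3 carries a methyl group on C7 and the changed group on C3. The right-hand side holds one bridged bicyclic molecule. Two new bonds stand there, C1-C7 and C5-C3, and they close a six-membered carbon ring of C1, C7, C3, C5, C6 and C9, spanned between C1 and C5 by the carbonyl carbon and the ring oxygen. C7-C3 is a double bond on that side. C9-C6 rises to a double bond, and C6-C5 and C1-C9 each drop to a single bond. On each side the changed group stands directly on an atom whose bonds change: C3, an alkyne carbon bonded to C7 on the left-hand side, and on the right-hand side a ring carbon bonded to C7 and C5.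

Right-hand side less left-hand side, taken between the separate, relaxed molecules of the two sides: that is either member's reaction energy; reaction energies are ranked with their signs, the more negative being the lower, and not ranked at 1.0 kcal/mol or less apart; the four numbers rest on the structures optimised at B3LYP-D3(BJ)/def2-SVP; gas phase and electronic energy are common to the four reaction energies.

At B3LYP/def2-SVP the reaction energy of the methylthio member is -25.2 kcal/mol and that of the methoxy member -31.7 kcal/mol, so that the methoxy member lies 6.5 kcal/mol lower.

The methylthio member's reaction energy at B3LYP-D3(BJ)/def2-SVP amounts to -37.3 kcal/mol, the methoxy member's to -42.4 kcal/mol; the two differ by 5.1 kcal/mol, with the methoxy member the lower.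

The difference, the methoxy member's reaction energy less the methylthio member's, is itself a reaction energy: that of a formal exchange, the methoxy member's reaction run forwards and the methylthio member's run backwards.

As the level changes, the methylthio member's reaction energy shifts by -12.1 kcal/mol, the methoxy member's by -10.7 kcal/mol; with its sign, the difference is -6.5 kcal/mol before and -5.1 kcal/mol after the change, 1.4 kcal/mol apart.

From 315 reactions of this class 533 pairs were formed and counted: 1.1 kcal/mol is the median size of a difference's change, 8.9 kcal/mol that of a reaction energy's shift; in eight pairs out of ten the change is 2.3 kcal/mol or less; for the 419 pairs that can be ranked at B3LYP/def2-SVP, the ranking at B3LYP-D3(BJ)/def2-SVP is the same in 364, reversed in 4 and too close to call in 51; that count includes this pair.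

For a pair of the class that was not counted, the difference at B3LYP/def2-SVP serves as the estimate at B3LYP-D3(BJ)/def2-SVP, to within 2.3 kcal/mol eight times out of ten; in 364 of the 419 ranked pairs the lower member stays the same; one reaction energy alone shifts by 8.9 kcal/mol in the median, at least double the 1.1 kcal/mol of a difference; agreement between the two settings is counted; the accuracy of either level is a separate matter.

Held against that rule, this pair's difference changes by 1.4 kcal/mol, within the rule's 2.3 kcal/mol; and the methoxy member keeps the lower reaction energy from B3LYP/def2-SVP to B3LYP-D3(BJ)/def2-SVP.

How often such an estimate holds was counted on some computed cases of the class; for further cases it may hold less often.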